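Which bonds have to be made and broken in `CC/[CH:2]=[N+:1](/C)[CH2-:3].CO/[CH:7]=[CH:8]/C>>CC[C@@H:2]1[N:1](C)[CH2:3][C@@H:7](OC)[C@@H:8]1C`? Two bonds form, C2-C8 and C3-C7. Nothing breaks outright in the drawing: C2-N1 drops to a single bond, and C8-C7 drops to a single bond. Look at where the groups stand. C2 carries the ethyl group, N1 a methyl group, and C3 is the methylene end with the formal negative charge, while N1 has the formal positive one. On the other partner, C7 bears the methoxy group and C8 a methyl group.

The step drawn here, read from left to right, is a 1,3-dipolar cycloaddition of an azomethine ylide to an alkene.

At the saddle point, the reacting atoms form a ring of five atoms, and the transition state is exo. Endo and exo go by the alkene's methyl group here, and not by its ether group. Where do the structures come from? The saddle point and the minima on both sides were optimised at B3LYP-D3(BJ)/def2-SVP, and every other level here is a single point on those geometries. So what are your questions? How high is the barrier, and how far does that number differ from level to level?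

Unless something else is named, barriers are counted from the separated molecules and given in electronic energy, in the gas phase, at B3LYP-D3(BJ)/def2-SVP. On that footing, the calculation gives a barrier that comes to 3.0 kcal/mol above the separated molecules, in electronic energy at B3LYP-D3(BJ)/def2-SVP in the gas phase. Now swap the functional and keep the basis set: this single point gives a barrier that comes to 2.7 kcal/mol above the separated molecules, in electronic energy at PBE0-D3(BJ)/def2-SVP//B3LYP-D3(BJ)/def2-SVP in the gas phase. Two levels remain, and they share a basis set. One of them gives a barrier that comes to 7.9 kcal/mol above the separated molecules, in electronic energy at M06-2X/def2-TZVP//B3LYP-D3(BJ)/def2-SVP in the gas phase. The other gives a barrier that comes to 7.4 kcal/mol above the separated molecules, in electronic energy at ωB97M-V/def2-TZVP//B3LYP-D3(BJ)/def2-SVP in the gas phase.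

What about the far end of the path, the pyrrolidine ring as drawn? Take the levels in the same order. The geometry's own level has a reaction energy of -62.5 kcal/mol between the separate, relaxed molecules of the two sides, in electronic energy at B3LYP-D3(BJ)/def2-SVP in the gas phase. Its partner on the same basis set has a reaction energy of -71.7 kcal/mol between the separate, relaxed molecules of the two sides, in electronic energy at PBE0-D3(BJ)/def2-SVP//B3LYP-D3(BJ)/def2-SVP in the gas phase. Of the remaining pair, one has a reaction energy of -63.6 kcal/mol between the separate, relaxed molecules of the two sides, in electronic energy at M06-2X/def2-TZVP//B3LYP-D3(BJ)/def2-SVP in the gas phase. The other has a reaction energy of -68.4 kcal/mol between the separate, relaxed molecules of the two sides, in electronic energy at ωB97M-V/def2-TZVP//B3LYP-D3(BJ)/def2-SVP in the gas phase.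

Now back to the saddle point. How far apart are the barriers, level by level? Set each one against the geometry's own level, in the order you have just seen. In electronic energy in the gas phase, the change from B3LYP-D3(BJ)/def2-SVP to PBE0-D3(BJ)/def2-SVP//B3LYP-D3(BJ)/def2-SVP moves the barrier, counted from the separated molecules, by 0.3 kcal/mol: the two values count as about the same. What about the next level? In electronic energy in the gas phase, the change from B3LYP-D3(BJ)/def2-SVP to M06-2X/def2-TZVP//B3LYP-D3(BJ)/def2-SVP raises the barrier, counted from the separated molecules, by 4.9 kcal/mol. And the last one? In electronic energy in the gas phase, the change from B3LYP-D3(BJ)/def2-SVP to ωB97M-V/def2-TZVP//B3LYP-D3(BJ)/def2-SVP raises the barrier, counted from the separated molecules, by 4.4 kcal/mol.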